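`C[Si](C)(C)/[CH:1]=[CH:2]/[CH2:9][B:6]1OCCO1>>C[Si](C)(C)[C@@H:1]([CH:2]=[CH2:9])[B:6]1OCCO1`

`Brc1ccc(/[CH:1]=[CH:2]/[CH2:9][B:6]2OCCO2)cc1>>Brc1ccc([C@H:1]([CH:2]=[CH2:9])[B:6]2OCCO2)cc1`

The two reactions drawn here belong to one class: read from left to right, each is a 1,3-borotropic shift of an allylboron compound.

Both reactions start from the same core: a chain of three carbons, C1, C2 and C9, with a boron on the C9 end. The boron stands in a five-membered ring made up of itself, two oxygens and two carbons, and that ring comes through each reaction intact. In each starting material, C1 and C2 share a trans double bond, and C9 is a methylene group between C2 and the boron.

The same thing happens in both reactions: the boron moves from one end of the chain to the other. B6-C1 forms and B6-C9 breaks. C2-C1 drops to a single bond, and C9-C2 rises to a double bond.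

The one group that differs sits directly on C1, the atom that takes on the new bond to boron. In the trimethylsilyl member, C1 carries a silicon bearing three methyl groups. In the 4-bromophenyl member, C1 carries a benzene ring with a bromine opposite the point of attachment. In each case the group stays on C1 from start to finish.

Each product has a saturated C1 with four different substituents: a hydrogen, the boron ring, the varied group and a vinyl group. That vinyl group is made up of C2 and C9, with C9 now a terminal methylene. Each product is drawn as a single stereoisomer at C1.

Both media use one set of geometries, optimised in the gas phase; no lower barrier is named where the two lie within 1.0 kcal/mol; the kind of energy and the level stay the same throughout: electronic energy, at B3LYP-D3(BJ)/def2-SVP; a barrier means, for both members, the height above the reactant at its lowest located minimum.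

The barriers in the gas phase are 38.5 kcal/mol for the trimethylsilyl member and 42.0 kcal/mol for the 4-bromophenyl member; between the two lies a gap of 3.5 kcal/mol, the trimethylsilyl member being the lower.

In a conductor-like polarizable continuum model of acetonitrile the barrier is 38.7 kcal/mol for the trimethylsilyl member and 42.1 kcal/mol for the 4-bromophenyl member: the two lie 3.4 kcal/mol apart, and the trimethylsilyl member has the lower barrier.

Going from the gas phase to the conductor-like model of acetonitrile, the barrier of the trimethylsilyl member moves by +0.2 kcal/mol, that of the 4-bromophenyl member by +0.1 kcal/mol: the gap (the 4-bromophenyl member's barrier less the trimethylsilyl member's) goes from +3.5 kcal/mol to +3.4 kcal/mol and so moves by 0.1 kcal/mol.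

Among 90 counted pairs that 91 reactions of the class form, 0.5 kcal/mol is the median size of a barrier's move and 0.2 kcal/mol that of a gap's; eight of ten gaps move by 0.4 kcal/mol or less; of the 56 pairs whose gap is called in the gas phase, the order in the conductor-like model of acetonitrile is the same in 54, the reverse in none and too close to call in 2; this pair is one of those counted.

As for a further pair of this class, carry the gap over from the gas phase to the conductor-like model of acetonitrile unchanged and allow 0.4 kcal/mol, which covers eight cases of ten; the barriers themselves move at least twice as far: 0.5 kcal/mol in the median against 0.2 kcal/mol; these numbers leave aside how near the continuum model comes to the truth.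

With 0.1 kcal/mol, the move of this pair's gap lies within the allowance of 0.4 kcal/mol; and the order stands: the lower barrier is the trimethylsilyl member's in the gas phase and in the conductor-like model of acetonitrile.

How often such an estimate holds was counted on some computed cases of the class; for further cases it may hold less often.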